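I begin at the reactant end of the path, where every bond is still as drawn on the left. The reaction as drawn is `Cc1ccc[n:6]c1.C[CH:7](C)[Br:1]>>Cc1ccc[n+:6]([CH:7](C)C)c1.[Br-:1]`. As drawn, from left to right, this step is a Menshutkin-type alkylation of an azine at nitrogen by an alkyl halide. Let me read the left side. The first molecule has a ring of six atoms, five carbons and one nitrogen. One ring carbon carries a methyl group. The ring nitrogen is N6. It has two ring neighbours and carries no group outside the ring. The central carbon of the second molecule is C7. C7 carries two methyl groups, one hydrogen and Br1.

Now the right side. N6 is bonded to C7 and carries a formal positive charge. Br1 stands alone as bromide with a formal negative charge. C7 keeps its two methyl groups and its hydrogen. The ring and its methyl group stay as they were. I count two changes. N6-C7 forms. C7-Br1 breaks. C7 is the atom shared by both.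

I need one measure for each bond. Bond orders are Wiberg bond orders in the IAO basis and charges are IAO charges. I need one convention for the energies too. Energies are given in electronic energy at B3LYP-D3(BJ)/ma-def2-SVP (with p functions on hydrogen) in a conductor-like polarizable continuum model of acetonitrile, unless something else is named, and a barrier is counted from the complex of the two partners; the geometries were optimised in that medium too.

I turn to C7 and its two neighbours, N6 and Br1. At 26% of the stretch of the path in which the bonds change the electronic energy at B3LYP-D3(BJ)/ma-def2-SVP (with p functions on hydrogen) in a conductor-like polarizable continuum model of acetonitrile is 13.9 kcal/mol above the complex of the two partners, with N6-C7 at 2.58 Å (bond order 0.08), C7-Br1 at 2.43 Å (0.61).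

Where does the transition state lie? The transition state lies at 42% of the stretch of the path in which the bonds change. And how does that place read by the bond changes? Judged by how far the bond changes have come, the transition state is early. How high is the transition state? The calculation gives a barrier of 15.9 kcal/mol in electronic energy above the complex of the two partners at B3LYP-D3(BJ)/ma-def2-SVP (with p functions on hydrogen) in a conductor-like polarizable continuum model of acetonitrile. Right beside it I set a barrier of 21.0 kcal/mol in electronic energy above the complex of the two partners at ωB97M-V/def2-TZVP//B3LYP-D3(BJ)/ma-def2-SVP (with p functions on hydrogen) in a conductor-like polarizable continuum model of acetonitrile.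

Which bond has come further at the transition state? At the transition state, C7-Br1 is further along than N6-C7. Do the two bonds change together, or one after the other? Along the path C7-Br1 changes before N6-C7. I want a mark for each of the two. C7-Br1 is half changed at 38% of the stretch of the path in which the bonds change, and N6-C7 is half changed at 64% of that stretch.

I go back to N6, C7 and Br1 for one more look. At 99% of the stretch of the path in which the bonds change the electronic energy at B3LYP-D3(BJ)/ma-def2-SVP (with p functions on hydrogen) in a conductor-like polarizable continuum model of acetonitrile is 9.3 kcal/mol below the complex of the two partners, with N6-C7 at 1.68 Å (bond order 0.81), C7-Br1 at 3.23 Å (0.02). At 99% of that stretch the path is not yet at its end: the energy there lies 14.8 kcal/mol above the minimum at the product end of the path. In the calculation the step carries a -24.1 kcal/mol reaction energy in electronic energy between the minima at the two ends of the path at B3LYP-D3(BJ)/ma-def2-SVP (with p functions on hydrogen) in a conductor-like polarizable continuum model of acetonitrile.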